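`[CH2:7]=[NH+:1][CH2-:6].COC[C:8](C)=[CH2:5]`

Let us write down the two bonds that have to be made, C7-C5 and C6-C8, right under the reaction as drawn: `[CH2:7]=[NH+:1][CH2-:6].COC[C:8](C)=[CH2:5]>>COC[C@:8]1(C)[CH2:6][NH:1][CH2:7][CH2:5]1`. Nothing on this drawing breaks outright, while C7-N1 drops to a single bond and C5-C8 drops to a single bond. The step drawn here, read from left to right, is a 1,3-dipolar cycloaddition of an azomethine ylide to an alkene.

Take the two molecules one at a time. In `[CH2:7]=[NH+:1][CH2-:6]` we have a chain of three heavy atoms, C7, N1 and C6: C7 is a methylene carbon double-bonded to N1, N1 carries a hydrogen and the formal positive charge, and C6 is a methylene carbon with the formal negative charge. In `COC[C:8](C)=[CH2:5]` the double bond joins C5, a terminal methylene carbon, to C8, and C8 also bears a methyl group and a methoxymethyl group. So each end of the chain has its partner: C7 pairs with C5, and C6 pairs with C8. In the product as drawn, `COC[C@:8]1(C)[CH2:6][NH:1][CH2:7][CH2:5]1`, the ring has five atoms, N1, C6, C8, C5 and C7; N1 carries its hydrogen and no formal charge, and C8 is a quaternary carbon holding the methyl and methoxymethyl groups. The transition state we follow is the endo one, with methyl as the reference group on the alkene, and in it the reacting atoms form a ring of five.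

Along the path we want energies and bond orders, so two conventions go up on the board. The setting, unless another is named: electronic energy, B3LYP-D3(BJ)/def2-SVP, the gas phase, with a barrier measured from the complex of the two partners. The bond orders are of Wiberg's kind, in the IAO basis and the charges are IAO charges.

Now we keep our eyes on two pairs of atoms, C7 with C5 and C6 with C8. At 26% of the stretch of the path in which the bonds change, the electronic energy at B3LYP-D3(BJ)/def2-SVP in the gas phase is 2.7 kcal/mol above the complex of the two partners, with C7-C5 at 2.69 Å (bond order 0.13), C6-C8 at 2.68 Å (0.12).

Where does the transition state lie? The transition state lies at 41% of the stretch of the path in which the bonds change. How high does it stand? The climb to it comes out as a 3.5 kcal/mol barrier above the complex of the two partners, in electronic energy at B3LYP-D3(BJ)/def2-SVP in the gas phase. Beside that stands a 5.0 kcal/mol barrier above the complex of the two partners, in electronic energy at ωB97M-V/def2-TZVP//B3LYP-D3(BJ)/def2-SVP in the gas phase.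

Which of C7-C5 and C6-C8 has come further at the transition state? C7-C5 and C6-C8 are about equally far along at the transition state. And how far have the two forming bonds come there on average? Early or late is judged here by the bond orders: on average the two forming bonds have come 24% of their way at the transition state (early under 40%, late over 60%), which makes it early; the place on the way, in per cent of the stretch, is a second measure.

Do C7-C5 and C6-C8 change one after the other, or together? Along the path C7-C5 and C6-C8 change together. Along the path the bonds change in one stage.

Back to C7 with C5 and C6 with C8, on the far side of the saddle point. At 50% of the stretch of the path in which the bonds change, the electronic energy at B3LYP-D3(BJ)/def2-SVP in the gas phase is 2.6 kcal/mol above the complex of the two partners, with C7-C5 at 2.38 Å (bond order 0.37), C6-C8 at 2.37 Å (0.34). The path goes on beyond the point at 50% of that stretch: the energy there is still 61.4 kcal/mol above the minimum at the product end of the path. The calculation gives a reaction energy of -58.8 kcal/mol between the minima at the two ends of the path, in electronic energy at B3LYP-D3(BJ)/def2-SVP in the gas phase.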